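Student: How does a computed barrier look in each kind of energy, from electronic energy to free energy, and what do two reactions show when set side by side?

Tutor: Here is `C[C:12](=[O:1])[C:4](=O)[CH:10]=[O:13]>>C[C@:12]1([O+:13]=[CH-:10])[O:1][C:4]1=O`, which I call the first reaction, and here is `C1CC1[C@@H:5]1[O:2][CH2:6]1>>C1CC1[CH2:5][O+:2]=[CH-:6]`, which I call the second reaction. The two share no molecule, and we read each drawing through before any energy comes in.

Begin with the first reaction. What goes in is `C[C:12](=[O:1])[C:4](=O)[CH:10]=[O:13]`, a chain of four carbon atoms in which three neighbouring carbons each carry a double-bonded oxygen. At one end a methyl group sits on C12, and C12 is double-bonded to O1. This end of the chain is a methyl ketone. Next along the chain comes C4, a ketone carbon whose oxygen has no label and keeps its place throughout. The chain ends at C10, an aldehyde carbon with one hydrogen and a double bond to O13. Which bonds change? O1-C4 forms, C12-O13 forms, and C4-C10 breaks. C12-O1 drops to a single bond. Follow what that does to the skeleton. O1, bonded to C12 alone at the start, now bridges C12 and C4, and these three atoms close a three-membered ring. C4 keeps its unlabelled carbonyl oxygen, which stands outside that ring. The aldehyde group leaves C4 by its carbon and arrives at C12 by its oxygen. In the product `C[C@:12]1([O+:13]=[CH-:10])[O:1][C:4]1=O` C12 carries the methyl group, O1, C4 and O13. O13 is drawn with a positive charge and a double bond to C10, and C10 is drawn with a negative charge and one hydrogen. At the transition state the reacting atoms form a ring of five atoms: C12, O1, C4, C10 and O13. Now the energies can come in.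

All barriers here stand at ωB97M-V/def2-TZVP on geometries from B3LYP-D3(BJ)/def2-SVP in the gas phase; each barrier is counted from the minimum at the reactant end of the path. Temperature 298.15 K; zero-point and thermal terms from the frequencies at B3LYP-D3(BJ)/def2-SVP. For the first reaction, in kcal/mol: 82.8 in electronic energy, 81.7 with zero-point energy, 80.9 as an enthalpy, 83.4 as a free energy (harmonic, 1 atm), 82.9 as a free energy (low modes after Grimme, 1 M).

Turn to the second reaction. What goes in is `C1CC1[C@@H:5]1[O:2][CH2:6]1`, an epoxide that bears a cyclopropyl group. The epoxide ring is made of C5, O2 and C6. C5 carries the cyclopropyl group and one hydrogen; C6 carries two hydrogens, one of them named H6. The cyclopropyl ring has no labelled atom and is drawn the same on both sides. Which bonds change? C5-H6 forms, C6-H6 breaks, and C5-C6 breaks. C6-O2 rises to a double bond. H6 moves from one ring carbon to its neighbour, the bond between these two carbons is lost, and the epoxide ring opens. In the product `C1CC1[CH2:5][O+:2]=[CH-:6]` C5 is a methylene carbon between the cyclopropyl group and O2. O2 is drawn with a positive charge and a double bond to C6, and C6 is drawn with a negative charge and the one hydrogen left to it. At the transition state three of the four named atoms form a ring, and a bond that changes lies outside it.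

From electronic energy to free energy, the second reaction's barrier in kcal/mol reads 78.3, 74.9 (zero-point energy added), 75.0 (enthalpy), 74.8 (free energy, harmonic, 1 atm), 74.8 (free energy, low modes after Grimme, 1 M).

Set the two drawings side by side before the numbers. Each product ends in the same group: an oxygen drawn positive, double-bonded to a carbon drawn negative that holds one hydrogen. In each reaction a carbon-carbon bond breaks, and that carbon is left with the oxygen as its only heavy neighbour. A three-membered ring with one oxygen appears in both drawings, in the first reaction on the product side and in the second reaction on the reactant side. The first reaction starts from three carbonyl groups; the second reaction has none at the start and holds a cyclopropyl ring that stays untouched. In much else the two differ too, atom count and groups included. Among the things this comparison looks at, one or more of the bonds that form or break in the second reaction end at a hydrogen atom, in the first reaction none does; both start from one molecule and end as one.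

What does zero-point energy do to each barrier? In the calculation, adding zero-point energy moves the second reaction's barrier by -3.4 kcal/mol and the first reaction's by -1.1 kcal/mol: the second reaction's step is the lower by 2.3 kcal/mol. And the step from enthalpy to free energy? Here from enthalpy to free energy (harmonic, 1 atm) the first reaction's barrier shifts by +2.5 kcal/mol and the second reaction's by -0.2 kcal/mol; 2.7 kcal/mol lies between the two steps, and the higher one is the first reaction's. How do these zero-point steps stand among many other computed reactions of like kind? Among the 4,051 computed reactions from one molecule with no hydrogen among the atoms whose bonds form or break the zero-point step has a median of -1.8 kcal/mol and its first and last tenth at -3.3 kcal/mol and -0.8 kcal/mol: the first reaction's, -1.1 kcal/mol, lies between these two tenths. For its partner, -3.4 kcal/mol is the second reaction's zero-point step; the 2,900 computed reactions from one molecule with a hydrogen among the atoms whose bonds form or break have a median of -3.7 kcal/mol, with the first tenth at -5.5 kcal/mol and the last at -2.6 kcal/mol: it lies between the two tenths. Then the standard state changes. From 1 atm to 1 M neither free-energy barrier moves: in each reaction one species becomes one saddle point. Which barrier stands above the other at the two ends of the ladder? In the computed numbers, the first reaction's barrier is the higher in both: by 4.5 kcal/mol in electronic energy and by 8.1 kcal/mol in free energy (low modes after Grimme, 1 M), a gap wider by 3.6 kcal/mol. One question is left: how common is this order of the zero-point steps among such pairs? As in 81 of 100 pairs of this kind, the reaction with a hydrogen among the atoms whose bonds form or break has the lower zero-point step.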